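Bonds to account for in `CO[B:2](OC)[C@@H:3]1[CH:7]=[CH:8][CH:5]=[C:1]1CC#N>>CO[B:2](OC)[C@H:7]1[CH:3]=[C:1](CC#N)[CH:5]=[CH:8]1`: B2-C7 has to form and B2-C3 has to break. The step drawn here, read from left to right, is a [1,5]-sigmatropic shift of a boryl group around a cyclopentadiene ring.

Reading the drawing: the ring holds five carbons, C3, C7, C8, C5 and C1. On the left, C3 is the saturated ring carbon, carrying its hydrogen and the boron, and B2 carries two methoxy groups. C1 carries the cyanomethyl group. C3 and C7 are neighbours in the ring, so the boron moves from one ring carbon to the next one. The double bonds have to shift as well. C3-C1 rises to a double bond and C8-C5 rises to a double bond. C7-C8 drops to a single bond and C5-C1 drops to a single bond. On the right, C7 is the saturated carbon, and the cyanomethyl group is still on C1, which now has its double bond to C3.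

For the numbers, the saddle point and the minima on both sides were optimised at B3LYP-D3(BJ)/def2-SVP. Every other level in these notes is a single point on those structures. What does the climb from the reactant to the saddle point come to? How far does that number differ from level to level while the structures stay put? And what separates the two ends of the path? Unless something else is named, barriers are counted from the reactant at its lowest located minimum and given in electronic energy, in the gas phase, at B3LYP-D3(BJ)/def2-SVP.

Shifts come before barriers in these notes. Start with the level that keeps the functional and swaps the basis set. Set against B3LYP-D3(BJ)/def2-SVP, B3LYP-D3(BJ)/6-31G(d)//B3LYP-D3(BJ)/def2-SVP moves the barrier, counted from the reactant at its lowest located minimum, by 0.8 kcal/mol: the two values count as about the same; both barriers are in electronic energy in the gas phase. Next comes the level with another functional and the basis set of the optimisation. Set against B3LYP-D3(BJ)/def2-SVP, ωB97X-D/def2-SVP//B3LYP-D3(BJ)/def2-SVP moves the barrier, counted from the reactant at its lowest located minimum, by 0.5 kcal/mol: the two values count as about the same; both barriers are in electronic energy in the gas phase. Last is the level where functional and basis set both differ. Set against B3LYP-D3(BJ)/def2-SVP, ωB97M-V/def2-TZVP//B3LYP-D3(BJ)/def2-SVP moves the barrier, counted from the reactant at its lowest located minimum, by 0.3 kcal/mol: the two values count as about the same; both barriers are in electronic energy in the gas phase.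

Now the barriers themselves, in the same order of levels, with the level of the optimisation at the head. The calculation gives the step a barrier of 16.0 kcal/mol above the reactant at its lowest located minimum, in electronic energy at B3LYP-D3(BJ)/def2-SVP in the gas phase. The basis-set swap gives a barrier of 16.8 kcal/mol above the reactant at its lowest located minimum, in electronic energy at B3LYP-D3(BJ)/6-31G(d)//B3LYP-D3(BJ)/def2-SVP in the gas phase. The single point with the other functional gives a barrier of 15.5 kcal/mol above the reactant at its lowest located minimum, in electronic energy at ωB97X-D/def2-SVP//B3LYP-D3(BJ)/def2-SVP in the gas phase. The last single point gives a barrier of 15.7 kcal/mol above the reactant at its lowest located minimum, in electronic energy at ωB97M-V/def2-TZVP//B3LYP-D3(BJ)/def2-SVP in the gas phase.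

Then the two ends of the path, reactant against product, again in that order. The level of the optimisation gives a reaction energy that comes to 2.6 kcal/mol between the reactant and the product, each at its lowest located minimum, in electronic energy at B3LYP-D3(BJ)/def2-SVP in the gas phase. The basis-set swap gives a reaction energy that comes to 2.4 kcal/mol between the reactant and the product, each at its lowest located minimum, in electronic energy at B3LYP-D3(BJ)/6-31G(d)//B3LYP-D3(BJ)/def2-SVP in the gas phase. The single point with the other functional gives a reaction energy that comes to 2.2 kcal/mol between the reactant and the product, each at its lowest located minimum, in electronic energy at ωB97X-D/def2-SVP//B3LYP-D3(BJ)/def2-SVP in the gas phase. The last single point gives a reaction energy that comes to 1.6 kcal/mol between the reactant and the product, each at its lowest located minimum, in electronic energy at ωB97M-V/def2-TZVP//B3LYP-D3(BJ)/def2-SVP in the gas phase.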